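The structure to be read is this: `FC(F)(F)c1n[nH:10][c:8](-[c:6]2[cH:2]cc(OCc3ccccc3Cl)c[c:4]2[OH:5])[c:11]1-[c:1]1ccc(Cl)c[cH:9]1`. Begin at the far end, at the benzene ring that carries a chlorine beside its methylene branch. That methylene carbon is bonded to an ether oxygen, and the oxygen sits on a second benzene ring, at the position opposite C6. From C6 the bond C6-C8 leads into a pyrazole ring. This ring holds a trifluoromethyl group on the carbon remote from C8, and at C11 it holds a chlorophenyl ring through C1, with the chlorine opposite C1. The moving part is C6-C8. No bond forms or breaks: this is a biaryl-type turn through the plane. Next to the axis, C4 bears a hydroxy group, C2 bears a hydrogen, C11 bears an aryl ring and N10 bears a hydrogen. Energies and coordinates are those of a neural network potential, OrbMol v2. In the flat form C4 lines up with N10, and C2 with C11.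

The drawing leaves several questions open. How far apart do the ring planes stand at each of the three points? Does the length of C6-C8 alter along the way? Which contacts are tightest on the two edges? Does the aryl ring on C11 stay still? What does the passage cost, and do start and end differ?

Take the shape first. At the transition state the angle between the two ring planes comes to 0°; it is about 35° in the first minimum and about 30° in the second minimum. The torsion angle C4-C6-C8-C11 is 180° at the transition state. C6-C8 is 1.47 Å at all three points. On the edge where C4 faces N10, the closest contact at the transition state is O5···H10 at 1.99 Å. At the saddle point, where C2 meets C11, H2···C1 is down to 2.38 Å. A turn about C11-C1 comes with the motion. The potential imitates ωB97M-V in def2-TZVPD.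

The energies come next. Barriers count from the first minimum, as gas-phase electronic energy, unless noted. The passage carries a barrier of 1.3 kcal/mol in electronic energy, alongside a barrier of 2.0 kcal/mol in free energy at 298 K, low modes treated after Grimme. The barrier is that of a single initial conformer. The end lies at 0.3 kcal/mol in electronic energy against the start, which counts as level. In free energy at 298 K, end minus start is 0.2 kcal/mol. Only this passage was computed, not the one that brings C4 past C11.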